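`COC(OC)[C:1](=[C:3]=[O:2])[C:7](C)=[O:4].C[C:6]#[CH:10]>>COC(OC)[c:1]1[c:3](=[O:2])[cH:10][c:6](C)[o:4][c:7]1C`

`COC(OC)[C:1](=[C:3]=[O:2])[C:7](C)=[O:4].CO[C:6]#[CH:10]>>COC(OC)[c:1]1[c:3](=[O:2])[cH:10][c:6](OC)[o:4][c:7]1C`

One class holds both reactions shown: taken from left to right as drawn, either one is a [4+2] cycloaddition of an alpha-oxoketene with an alkyne to a 4H-pyran-4-one.

The single change between the two structures is the group on C6: a methyl group in the methyl member, and a methoxy group, bound through its oxygen, in the methoxy member. The left-hand side of each reaction holds two molecules. One is the alpha-oxoketene, identical in both members: C1 carries a dimethoxymethyl group, the ketene carbon C3 with its oxygen O2, and the acetyl carbon C7 with its oxygen O4. The other is a terminal alkyne, with C6 and C10 joined by a triple bond and a hydrogen on C10. The right-hand side of each reaction is one molecule, with a six-membered ring that contains one oxygen atom. That ring runs through C1, C3, C10, C6, O4 and C7, and O2 stands outside it as a carbonyl oxygen on C3. Two bonds form, in both members alike: O4-C6 and C3-C10. O4-C7 drops to a single bond, and C1-C3 drops to a single bond. C7-C1 rises to a double bond. C6-C10, a triple bond on the left-hand side, is a double bond on the right-hand side. The varied group stands directly on an atom whose bonds change: on the left-hand side at one end of the triple bond, and on the right-hand side on the ring carbon that carries the new bond O4-C6.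

The four reaction energies are electronic energies, computed for the gas phase; either member's reaction energy is a difference between the separate, relaxed molecules of the two sides: right-hand side less left-hand side; two reaction energies within 1.0 kcal/mol of each other are too close to call; otherwise the more negative one is named as the lower; at neither level is a structure relaxed again: reactants and products stand as optimised at B3LYP-D3(BJ)/def2-SVP.

For the reaction energy at B3LYP/def2-SVP the calculation returns -58.9 kcal/mol for the methyl member and -70.5 kcal/mol for the methoxy member; the methoxy member's reaction energy is the lower of the two, by 11.6 kcal/mol.

Taken at B3LYP-D3(BJ)/def2-SVP, the reaction energy is -65.2 kcal/mol in the methyl member's case and -76.3 kcal/mol in the methoxy member's; the two differ by 11.1 kcal/mol, with the methoxy member the lower.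

Subtracting the methyl member's reaction energy from the methoxy member's gives the energy of a formal exchange: the methoxy member's reaction forwards, the methyl member's backwards.

Between B3LYP/def2-SVP and B3LYP-D3(BJ)/def2-SVP the shifts in reaction energy are -6.3 kcal/mol for the methyl member, -5.8 kcal/mol for the methoxy member; that takes the difference from -11.6 kcal/mol to -11.1 kcal/mol: a change of 0.5 kcal/mol.

The count for this class covers 333 pairs built from 229 reactions: one reaction energy shifts by 6.0 kcal/mol and a pair's difference by 0.3 kcal/mol (median sizes); in eight pairs out of ten the difference changes by 0.9 kcal/mol at most; ranking is possible at B3LYP/def2-SVP for 228 pairs: at B3LYP-D3(BJ)/def2-SVP the ranking comes out the same in 212, opposite in none, too close to call in 16; this pair is part of that count.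

In the case of one more pair from this class, the difference at B3LYP-D3(BJ)/def2-SVP can be put equal to the one at B3LYP/def2-SVP, a rule that is off by 0.9 kcal/mol or less eight times out of ten; in 212 of the 228 ranked pairs the lower member stays the same; single reaction energies are shifted at least twice as much, 6.0 kcal/mol against 0.3 kcal/mol in the median; agreement between the two settings is counted; the accuracy of either level is a separate matter.

This pair's own difference changes by 0.5 kcal/mol between the two settings, within the rule's 0.9 kcal/mol; at B3LYP/def2-SVP as at B3LYP-D3(BJ)/def2-SVP, the lower reaction energy belongs to the methoxy member.

How often such an estimate holds was counted on some computed cases of the class; for further cases it may hold less often.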